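`N[C:5]1([N:6]=[C:3]=O)C(=O)C[NH:9]1`

What stays the same has to be settled at the outset. Both reactants carry a four-membered ring that holds N9, C5, a ketone carbon and a methylene group, and in both an isocyanate group hangs from C5 through N6. In both, N9-C3 forms and N9-C5 breaks, and a six-membered ring results. At the transition state the reacting atoms N9, C3, N6 and C5 form a ring of four atoms. The amino member reads `N[C:5]1([N:6]=[C:3]=O)C(=O)C[NH:9]1>>N[C:5]1=[N:6][C:3](=O)[NH:9]CC1=O`, the hydrogen member `O=C1C[NH:9][CH:5]1[N:6]=[C:3]=O>>O=C1C[NH:9][C:3](=O)[N:6]=[CH:5]1`.

What is changed? The group on C5 alone: an amino group in one member, a hydrogen in the other. C5 is itself an atom that gives up a bond. What does this one group do to the barrier, and what does it do to the two bonds of N9 at the saddle point?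

An energy needs its convention: barriers are counted from the minimum at the reactant end of the path; unless something else is named they are given in electronic energy, in the gas phase, at ωB97M-V/def2-TZVP//B3LYP-D3(BJ)/def2-SVP. According to the calculation, going from the hydrogen member to the amino member lowers the barrier in electronic energy above the minimum at the reactant end of the path at ωB97M-V/def2-TZVP//B3LYP-D3(BJ)/def2-SVP in the gas phase by 17.8 kcal/mol, from 38.5 kcal/mol to 20.7 kcal/mol.

A barrier alone says nothing of geometry. The varied group stands on C5. The bond to ask about next is N9-C5. In the optimised structures, N9-C5 at the transition state of the hydrogen member, 1.87 Å, is longer than that bond at the transition state of the amino member, 1.71 Å. Then the new bond to the isocyanate carbon: N9-C3 at the transition state of the hydrogen member, 1.59 Å, is shorter than that bond at the transition state of the amino member, 1.74 Å. How do the two bonds stand within each member? For the hydrogen case, N9-C5 at the transition state of the hydrogen member, 1.87 Å, is longer than N9-C3, 1.59 Å. For the amino case, N9-C3 at the transition state of the amino member, 1.74 Å, and N9-C5, 1.71 Å, are about the same. As to the place on the path, the transition state is central in both members.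

What charge sits on the atom that bears the group? The terms need fixing: by bond order is meant the Wiberg bond order in the IAO basis, by charge the IAO charge, at B3LYP-D3(BJ)/def2-SVP. On that footing, the charge on C5 at the transition state of the hydrogen member, 0.12 e, is more negative than that at the transition state of the amino member, 0.29 e. For the other reacting atoms, the two members are about the same in the charge on C3 and the charge on N9, all at the transition state.

Where does each step end? Computed from minimum to minimum, the reaction energy in electronic energy between the minima at the two ends of the path at ωB97M-V/def2-TZVP//B3LYP-D3(BJ)/def2-SVP in the gas phase for the hydrogen member, -16.1 kcal/mol, is higher than that for the amino member, -32.0 kcal/mol.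

Which N9-C3 distance at the transition state goes with which barrier in this pair?

In this pair the lower barrier in electronic energy above the minimum at the reactant end of the path at ωB97M-V/def2-TZVP//B3LYP-D3(BJ)/def2-SVP in the gas phase goes with the longer N9-C3 distance at the transition state.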